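How far apart do two kinds of calculation put the barrier for a step in which an amine hands two hydrogens to an alkene, and what can I carry to the next such step?

Begin with the groups on and next to the reacting atoms, which can be read from the reaction as drawn: `C[C:8](C)=[CH2:2].C=C(C)[CH2:6][NH2:4]>>[H]/[N:4]=[CH:6]/C(=C)C.C[CH:8](C)[CH3:2]`. Two carbon-hydrogen bonds form, a carbon-hydrogen bond breaks, a hydrogen-nitrogen bond breaks, a carbon-nitrogen single bond becomes a double bond and a carbon-carbon double bond becomes a single bond: this pattern the step shares with the other members of its class, steps that start from two molecules, all from a public data set, all recomputed alike. In the steps of one class the same bonds change and the same ones share an atom; the members have at most 10 non-hydrogen atoms.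

Take the two molecules in turn. The alkene, `[CH2:2]=[C:8](C)C`, is isobutene: its double bond joins C8, which carries two methyl groups, to C2, a methylene end. The other molecule, `C=C(C)[CH2:6][NH2:4]`, is a primary amine. N4 bears H4 and a second hydrogen and is joined to C6, and C6 bears H6, a second hydrogen and an isopropenyl group. Each of the two hydrogens goes to one end of the alkene. H6-C6 breaks and C8-H6 forms at the carbon with the two methyl groups. H4-N4 breaks and C2-H4 forms at the methylene end. C6-N4 rises to a double bond and C8-C2 drops to a single bond. At the saddle point the reacting atoms form a ring of six atoms. New in the products are the imine `[H]/[N:4]=[CH:6]/C(=C)C`, where C6 and N4 each keep one hydrogen, and isobutane `C[CH:8](C)[CH3:2]`, where C8 bears the former H6 and C2 is now a methyl group.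

Gas phase, electronic energies, barriers from the separated molecules; the geometries come from B3LYP-D3(BJ)/def2-SVP. At B3LYP/def2-SVP this step's barrier is 39.8 kcal/mol, at B3LYP-D3(BJ)/def2-SVP 32.1 kcal/mol: a move by -7.7 kcal/mol. For that change the class's median is -5.6 kcal/mol over 62 steps computed alike; eight of ten lie between -6.9 kcal/mol and -4.6 kcal/mol; this step lies under the lower end of that span. What carries over to a next step computed alike is the barrier at B3LYP/def2-SVP plus the class's median, with an allowance of 1.3 kcal/mol, as an estimate of the barrier at B3LYP-D3(BJ)/def2-SVP: eight of ten or more of the counted steps lay inside. Left as it stands, this step's 39.8 kcal/mol at B3LYP/def2-SVP lies 7.7 kcal/mol from its barrier at B3LYP-D3(BJ)/def2-SVP; once the median is added the distance is 2.1 kcal/mol (the sum: 34.2 kcal/mol): outside the allowance. The 62 steps counted include this step.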